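`O[CH2:3][NH2:4].C/[N:1]=[N:9]/N`

On seeing the two structures, the forecaster pictured a double hydrogen transfer in a single concerted move. The drawings make the bookkeeping plain. One molecule has a carbon, C3, that carries a hydroxy group, the hydrogen H3 and the nitrogen N4, and N4 in turn carries the hydrogen H4. The other molecule has a nitrogen-nitrogen double bond between N1, which bears a methyl group, and N9, which bears an amino group. Partner A is `[NH2:4][CH2:3]O`, which bears C3, N4, H3 and H4, and partner B is `C/[N:1]=[N:9]/N`, which bears N1 and N9. In the reaction C3-H3 and N4-H4 break, while H3-N9 and H4-N1 form. C3-N4 rises to a double bond and N9-N1 drops to a single bond. The atoms C3, H3, N9, N1, H4 and N4 make up a ring of six at the transition state.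

The forecaster reasoned that the two hydrogens should behave differently. It thought that a transfer from nitrogen to nitrogen should go readily, so N4-H4 should be well stretched at the transition state. The forecaster mistook C3-H3 for the stiffer bond, though an N-H bond is in fact stiffer, and judged C3-H3 to be the hard part of the job. H3 should then move behind H4, and H3-N9 should still be long while N4-H4 should already be considerably broken.

Next the forecaster turned to the energy balance. The forecaster reasoned that changing partner A should cost energy and that saturating partner B should repay it. With the two ends near balance, the forecaster concluded that the transition state should be central. For the height of the climb, the forecaster argued that a double transfer of this kind should need a good push. It reasoned that the hydroxy and amino groups on C3 should keep the barrier down.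

Now the calculation. Unless something else is named, an energy here is an electronic energy at ωB97M-V/def2-TZVP on geometries from B3LYP-D3(BJ)/def2-SVP in the gas phase, and a barrier is counted from the separated molecules. The geometry method on its own offers a barrier in electronic energy above the separated molecules at B3LYP-D3(BJ)/def2-SVP in the gas phase that comes to 36.5 kcal/mol. Then comes a barrier in electronic energy above the separated molecules at ωB97M-V/def2-TZVP//B3LYP-D3(BJ)/def2-SVP in the gas phase that comes to 47.3 kcal/mol. The blind forecast of 33.0 kcal/mol for the barrier in electronic energy above the separated molecules at ωB97M-V/def2-TZVP//B3LYP-D3(BJ)/def2-SVP in the gas phase was 14.3 kcal/mol too low.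

What does each partner pay to reach the transition state? The electronic distortion energy of partner B at B3LYP-D3(BJ)/def2-SVP in the gas phase, 9.7 kcal/mol, is smaller than that of partner A, 51.7 kcal/mol. Beside these figures stands an electronic interaction energy of -24.8 kcal/mol between the two distorted partners at the transition state at B3LYP-D3(BJ)/def2-SVP in the gas phase.

Next the frontier orbitals. The pairing to look at puts the HOMO of partner A at -6.7 eV at B3LYP-D3(BJ)/def2-SVP against the LUMO of partner B at -0.2 eV at B3LYP-D3(BJ)/def2-SVP. The gap from the HOMO of partner A to the LUMO of partner B at B3LYP-D3(BJ)/def2-SVP, 6.5 eV, is smaller than the gap from the HOMO of partner B to the LUMO of partner A at B3LYP-D3(BJ)/def2-SVP, 7.8 eV.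

Charges and bonds come next. By bond order is meant the Wiberg bond order in the IAO basis, by charge the IAO charge, at B3LYP-D3(BJ)/def2-SVP. As for the flow of charge, partner A has given up 0.20 e of charge at the transition state, and partner B has taken up 0.20 e of charge at the transition state.

Then the bonds themselves, with the one at the nitrogen of partner A to start with. Its stretch runs from N4-H4 at 1.02 Å at the reactant end of the path to N4-H4 at 1.25 Å at the transition state. The forecast of 1.22 Å for N4-H4 was 0.03 Å too short, which counts as a hit. For the new bond at N9 the points to compare are H3-N9 at 1.02 Å at the product end of the path and H3-N9 at 1.25 Å at the transition state. The forecast of 1.42 Å for H3-N9 was 0.17 Å too long. At the carbon the stretch runs from C3-H3 at 1.11 Å at the reactant end of the path to C3-H3 at 1.43 Å at the transition state. The second new bond stands beside the first in this way: H4-N1 at the transition state, 1.33 Å, is longer than H3-N9, 1.25 Å.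

How far has each bond come at the saddle point? The bond order of N4-H4 at the transition state, 0.50, is larger than that of C3-H3, 0.37. C3-H3 stands at 60% of its change in bond order at the transition state, and H3-N9 stands at 59% of its change in bond order. N4-H4 stands at 44% of its change in bond order, and H4-N1 stands at 44% of its change in bond order. The forecast that H3 would move behind H4 does not hold: H3 is further along at the transition state. Along the path the bonds change in one stage. On average the four forming and breaking bonds stand at 52% of their change in bond order at the transition state. The blind forecast that the transition state would be central holds: the saddle point is central.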